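Student: In `CC[C:2]#[N+:9][CH2-:6].COc1ccc([C:1]#[CH:7])cc1>>CC[C:2]1=[N:9][CH2:6][C:1](c2ccc(OC)cc2)=[CH:7]1`, which bonds have to be made and which broken, and between which atoms?

Tutor: Two bonds form, C2-C7 and C6-C1, and no bond breaks as drawn. The step drawn here, read from left to right, is a 1,3-dipolar cycloaddition of a nitrile ylide to an alkyne. Take `[CH2-:6][N+:9]#[C:2]CC` on its own. An ethyl group stands on C2, a triple bond joins C2 to N9, and a single bond joins N9 to the methylene carbon C6. N9 carries the formal positive charge, and C6 carries the formal negative charge. Now take `[CH:7]#[C:1]c1ccc(OC)cc1`, in which a triple bond joins C1 and C7. C7 is the terminal carbon and carries one hydrogen. C1 carries a benzene ring, and that ring has a methoxy group para to the alkyne. The two new bonds pair the ends of the molecules in one particular way: C2, with its ethyl group, bonds to C7, with its hydrogen, and the methylene carbon C6 bonds to C1, with its benzene ring. The product is `CC[C:2]1=[N:9][CH2:6][C:1](c2ccc(OC)cc2)=[CH:7]1`, and its new ring has five atoms: C2, N9, C6, C1 and C7. In that ring C7-C1 is a double bond, and C2 and N9 are also joined by a double bond. The product carries no formal charges.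

Each barrier stands above the separated molecules; the level is B3LYP-D3(BJ)/def2-SVP throughout, and the kind of energy is electronic; no structure was relaxed in a solvent model: each such model acts on the gas-phase geometries as they are. In the gas phase this step's barrier is 5.7 kcal/mol; in a conductor-like polarizable continuum model of acetonitrile it is 7.2 kcal/mol: the change of medium shifts the barrier by +1.5 kcal/mol. Taking the 305 counted steps of the class together, a median shift of +1.8 kcal/mol is found, and a span of +1.1 kcal/mol to +2.6 kcal/mol for eight of ten; this step, itself counted, lies within that span. Where a further step of this class comes in, to get the barrier in the conductor-like model of acetonitrile, add 1.8 kcal/mol to the one in the gas phase, plus or minus 0.8 kcal/mol, the span's greatest distance from the median; the margin speaks of the shift alone and leaves open whether the continuum model is right. Worked through for this step, 5.7 kcal/mol plus 1.8 kcal/mol equals 7.5 kcal/mol; the barrier computed in the conductor-like model of acetonitrile is 7.2 kcal/mol, and that leaves 0.3 kcal/mol, inside the margin; had nothing been added, 1.5 kcal/mol would lie between the two.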